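`COC(=O)[CH:9]=[N+:5]=[N-:1].C[C:2]([N+](=O)[O-])=[CH2:3]`

Bonds to keep straight for this step: C9-C3 forms and N1-C2 forms. Those are the only two new bonds, and nothing is drawn as breaking outright. The partners are `COC(=O)[CH:9]=[N+:5]=[N-:1]`, where C9 carries the ester group and is joined to N5, with N1 at the open end, and `[CH2:3]=[C:2](C)[N+](=O)[O-]`, where C2 carries the methyl and the nitro group and C3 is the methylene end. With labels the whole step is `COC(=O)[CH:9]=[N+:5]=[N-:1].C[C:2]([N+](=O)[O-])=[CH2:3]>>COC(=O)[C@@H:9]1[N:5]=[N:1][C@@:2](C)([N+](=O)[O-])[CH2:3]1`. C9-N5 drops to a single bond and C3-C2 drops to a single bond. The drawn product `COC(=O)[C@H:9]1[CH2:3][C@:2](C)([N+](=O)[O-])[N:1]=[N:5]1` has a ring of five atoms, with the nitro and methyl groups on C2 next to N1, and the ester group on C9 next to N5.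

At the saddle point the reacting atoms C9, N5, N1, C2 and C3 form a ring of five atoms, and the ester carbonyl group is noted as s-trans to the C9-N5 bond.

Note on the method before any energy. The saddle point and the minima on both sides were optimised once; every other level is a single point on those structures. Convention for these notes: the level is B3LYP-D3(BJ)/def2-SVP in the gas phase and the energies are given in electronic energy, unless something else is named; a barrier is counted from the separated molecules.

How high is the climb at the geometry's own level, and what comes back on the product side? The saddle point comes with a 9.9 kcal/mol barrier in electronic energy above the separated molecules at B3LYP-D3(BJ)/def2-SVP in the gas phase. The product side has a -26.6 kcal/mol reaction energy in electronic energy between the separate, relaxed molecules of the two sides at B3LYP-D3(BJ)/def2-SVP in the gas phase.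

What does the same name without the dispersion term give? Here I get a 17.7 kcal/mol barrier in electronic energy above the separated molecules at B3LYP/def2-SVP//B3LYP-D3(BJ)/def2-SVP in the gas phase, along with a -19.3 kcal/mol reaction energy in electronic energy between the separate, relaxed molecules of the two sides at B3LYP/def2-SVP//B3LYP-D3(BJ)/def2-SVP in the gas phase. As a separate entry, at B3LYP-D3(BJ)/def2-SVP, in electronic energy, the D3(BJ) dispersion term lowers the barrier, counted from the separated molecules, by 7.8 kcal/mol.

Next, what does the other basis set give? On the same geometries the calculation returns a 12.7 kcal/mol barrier in electronic energy above the separated molecules at B3LYP-D3(BJ)/def2-TZVP//B3LYP-D3(BJ)/def2-SVP in the gas phase, with a -21.2 kcal/mol reaction energy in electronic energy between the separate, relaxed molecules of the two sides at B3LYP-D3(BJ)/def2-TZVP//B3LYP-D3(BJ)/def2-SVP in the gas phase. For the difference, set against B3LYP-D3(BJ)/def2-SVP, B3LYP-D3(BJ)/def2-TZVP//B3LYP-D3(BJ)/def2-SVP raises the barrier, counted from the separated molecules, by 2.9 kcal/mol, both in electronic energy in the gas phase.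

Then the remaining two names. One of them yields an 8.8 kcal/mol barrier in electronic energy above the separated molecules at PBE0-D3(BJ)/def2-SVP//B3LYP-D3(BJ)/def2-SVP in the gas phase, and a -34.3 kcal/mol reaction energy in electronic energy between the separate, relaxed molecules of the two sides at PBE0-D3(BJ)/def2-SVP//B3LYP-D3(BJ)/def2-SVP in the gas phase. The other yields an 11.3 kcal/mol barrier in electronic energy above the separated molecules at M06-2X/6-31G(d)//B3LYP-D3(BJ)/def2-SVP in the gas phase, and a -35.1 kcal/mol reaction energy in electronic energy between the separate, relaxed molecules of the two sides at M06-2X/6-31G(d)//B3LYP-D3(BJ)/def2-SVP in the gas phase. For that one, set against B3LYP-D3(BJ)/def2-SVP, M06-2X/6-31G(d)//B3LYP-D3(BJ)/def2-SVP raises the barrier, counted from the separated molecules, by 1.4 kcal/mol, both in electronic energy in the gas phase. Outside that comparison, for steps of this kind the more reliable ωB97M-V/def2-TZVP puts the reaction energy about 11 kcal/mol lower than B3LYP-D3(BJ)/def2-TZVP does, which would make it about -32 kcal/mol for this step. ωB97M-V/def2-TZVP also gives this step a barrier of 13.7 kcal/mol.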